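Notes on this step, for later. The forecaster could see the two structures, the bonds that change, the level, the medium and what was asked. It could not see a single number of the calculation: no orbital energy, no charge, no length, no barrier.

The step as drawn: `COC(=O)[C:8]#[N+:5][N-:7]C.CCCC[C:4]#[CH:9]>>CCCC[c:4]1[n:7](C)[n:5][c:8](C(=O)OC)[cH:9]1`

As drawn, from left to right, this step is a 1,3-dipolar cycloaddition of a nitrile imine to an alkyne.

Partner A is `C[N-:7][N+:5]#[C:8]C(=O)OC`, which bears N5, N7 and C8, and partner B is `[CH:9]#[C:4]CCCC`, which bears C4 and C9.

Reading the drawing: partner A has a triple bond from C8 to N5, a formal plus on N5 and a formal minus on N7. The ester group stands on C8 and the methyl group on N7. Partner B has a triple bond between C4 and C9, with the butyl chain on C4 and the hydrogen on C9. Two bonds form, C8-C9 and N7-C4, and they close a ring. In the product that ring has five atoms and runs N5, N7, C4, C9, C8, and every substituent stays on the atom that carried it.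

Now the forecaster's reasoning. The forecaster reasoned that the ester group on C8 would lower the frontier orbitals of partner A and narrow the gap to the occupied orbital of partner B. It thought that the butyl chain would offer some resistance. The forecaster expected partner A to pay for bending away from a linear dipole. Those terms should set the barrier above the separated molecules, and the forecaster guessed a figure for it.

It also guessed a length for each forming bond. The forecaster reasoned that C8-C9 should be the shorter one since that pairing would carry the dominant orbital interaction. The forecaster reasoned that N7-C4 should stay longer since the butyl chain on C4 would stand in its way. The forecaster concluded that the transition state would be early, since the alkyne should stay fairly linear and both new bonds should still be long.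

On to the calculation. The saddle point between the two ends has a single imaginary frequency of 318i cm-1. For everything on energy from here on, energies are given in enthalpy at ωB97M-V/def2-TZVP//B3LYP-D3(BJ)/def2-SVP in the gas phase, unless something else is named, and a barrier is counted from the separated molecules.

Continuum media come up first. Going from the gas phase to the SMD (solvation model based on density) continuum model of acetonitrile at B3LYP-D3(BJ)/def2-SVP, in electronic energy, raises the barrier, counted from the separated molecules, by 2.1 kcal/mol. Going from the gas phase to the SMD (solvation model based on density) continuum model of toluene at B3LYP-D3(BJ)/def2-SVP, in electronic energy, raises the barrier, counted from the separated molecules, by 1.2 kcal/mol.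

How high is the step itself? With the saddle point and the minima on both sides kept as optimised at B3LYP-D3(BJ)/def2-SVP, the barrier in enthalpy above the separated molecules in the gas phase comes to 3.5 kcal/mol at B3LYP-D3(BJ)/def2-SVP, 6.9 kcal/mol at B3LYP-D3(BJ)/def2-TZVP, 10.5 kcal/mol at M06-2X/def2-TZVP, 3.5 kcal/mol at PBE0-D3(BJ)/def2-SVP and 8.7 kcal/mol at ωB97M-V/def2-TZVP. The blind forecast of 17.0 kcal/mol for the barrier in enthalpy above the separated molecules at ωB97M-V/def2-TZVP//B3LYP-D3(BJ)/def2-SVP in the gas phase lies 8.3 kcal/mol over the calculated value.

For the whole step the calculation has a reaction energy of -111.2 kcal/mol in enthalpy between the separate, relaxed molecules of the two sides at ωB97M-V/def2-TZVP//B3LYP-D3(BJ)/def2-SVP in the gas phase.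

What do the frontier orbitals look like? Partner A has the HOMO of partner A at -6.5 eV at B3LYP-D3(BJ)/def2-SVP and the LUMO of partner A at -1.3 eV at B3LYP-D3(BJ)/def2-SVP. Partner B has the HOMO of partner B at -7.3 eV at B3LYP-D3(BJ)/def2-SVP and the LUMO of partner B at 1.0 eV at B3LYP-D3(BJ)/def2-SVP. The gap from the HOMO of partner A to the LUMO of partner B at B3LYP-D3(BJ)/def2-SVP, 7.6 eV, is larger than the gap from the HOMO of partner B to the LUMO of partner A at B3LYP-D3(BJ)/def2-SVP, 6.0 eV.

For the charges and bond orders that come next, the charges are IAO charges and the bond orders are of Wiberg's kind, in the IAO basis, at B3LYP-D3(BJ)/def2-SVP. How far does charge move between the two molecules? Partner B has given up 0.03 e of charge at the transition state, and partner A has taken up 0.03 e of charge at the transition state.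

Next the geometry at the saddle point. The optimised structure has a C8-C9 distance of 2.27 Å at the transition state. The forecast of 2.20 Å for C8-C9 is 0.07 Å shorter than the calculated value and counts as a hit. The second forming bond stands at an N7-C4 distance of 2.59 Å. The forecast of 2.45 Å for N7-C4 is 0.14 Å shorter than the calculated value and counts as a hit. For scale, the new ring has a C8-C9 distance of 1.42 Å at the product end of the path and an N7-C4 distance of 1.37 Å.

What do the electrons say at the saddle point? The two new bonds show a C8-C9 bond order of 0.23 at the transition state and an N7-C4 bond order of 0.13. The bonds inside the two molecules show an N5-N7 bond order of 1.54, a C8-N5 bond order of 1.97 and a C9-C4 bond order of 2.65.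

Which way does the imaginary mode stretch? C8-C9 makes up 82% of the stretching of the two forming bonds in the imaginary mode, and N7-C4 makes up 18% of the stretching of the two forming bonds in the imaginary mode.

And how does the whole path run? Along the path the bonds change in one stage. As for the sequence, along the path C8-C9 changes before N7-C4.

How far have the new bonds come at the saddle point? C8-C9 has made 17% of its change in bond order at the transition state, and N7-C4 has made 10% of its change in bond order. The two forming bonds have made 14% of their change in bond order on average. The blind forecast that the transition state would be early holds: the transition state is early.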